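The azide `N#CC[N:3]=[N+:1]=[N-:7]` carries a cyanomethyl group on N3, the inner end of its chain of three nitrogens; N1 is the central nitrogen with the formal positive charge, and N7 is the terminal one with the formal negative charge. Its partner `[CH2:2]=[CH:4]N(C)C(C)=O` is an alkene in which C4 bears the nitrogen of an N-methylacetamide group, while C2 is an unsubstituted methylene end. With labels the step reads `N#CC[N:3]=[N+:1]=[N-:7].CC(=O)N(C)[CH:4]=[CH2:2]>>CC(=O)N(C)[C@@H:4]1[N:3](CC#N)[N:1]=[N:7][CH2:2]1`.

Two new bonds are drawn: N3-C4 forms between the two substituted atoms, and N7-C2 forms between the two terminal ones. In the same step C4-C2 and N3-N1 each drop to a single bond, and the product `CC(=O)N(C)[C@H]1CN=NN1CC#N` holds a five-membered ring with three nitrogens and two carbons. At the saddle point the reacting atoms form a ring of five atoms. The saddle point and the minima on both sides of it were optimised at B3LYP-D3(BJ)/def2-SVP; each other level enters as a single point on those structures.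

How high is the barrier of this step, and how does the number differ between the levels applied to it? A convention is needed before any value is quoted: energies are given in electronic energy at B3LYP-D3(BJ)/def2-SVP in the gas phase, unless something else is named, and a barrier is counted from the separated molecules.

The shifts come before the barriers. For the second level considered, set against B3LYP-D3(BJ)/def2-SVP, PBE0-D3(BJ)/def2-TZVP//B3LYP-D3(BJ)/def2-SVP raises the barrier, counted from the separated molecules, by 4.7 kcal/mol, both in electronic energy in the gas phase. For the third level, set against B3LYP-D3(BJ)/def2-SVP, ωB97X-D/def2-SVP//B3LYP-D3(BJ)/def2-SVP raises the barrier, counted from the separated molecules, by 4.4 kcal/mol, both in electronic energy in the gas phase.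

With the shifts in hand, the barriers themselves can be set side by side in the same sequence: the barrier in electronic energy above the separated molecules in the gas phase, always with the saddle point and the minima on both sides as optimised at B3LYP-D3(BJ)/def2-SVP, comes to 6.5 kcal/mol at B3LYP-D3(BJ)/def2-SVP, 11.2 kcal/mol at PBE0-D3(BJ)/def2-TZVP and 10.9 kcal/mol at ωB97X-D/def2-SVP.

What remains is the energy of the ring closure as a whole. The calculation at the geometry's own level yields a reaction energy of -32.2 kcal/mol in electronic energy between the separate, relaxed molecules of the two sides at B3LYP-D3(BJ)/def2-SVP in the gas phase. The second level returns a reaction energy of -33.0 kcal/mol in electronic energy between the separate, relaxed molecules of the two sides at PBE0-D3(BJ)/def2-TZVP//B3LYP-D3(BJ)/def2-SVP in the gas phase. For the third level the result is a reaction energy of -39.5 kcal/mol in electronic energy between the separate, relaxed molecules of the two sides at ωB97X-D/def2-SVP//B3LYP-D3(BJ)/def2-SVP in the gas phase.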